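Question: for the exo addition of `C/[N+:6]([CH2-:8])=[CH:1]\C#N` to `CO/[CH:7]=[CH:3]/C`, giving `CO[C@@H:7]1[C@H:1](C#N)[N:6](C)[CH2:8][C@H:3]1C`, follow the changing bonds along the computed path and state where the transition state lies and how high it is. Endo and exo go by the alkene's methyl group here, and not by its ether group.

Two bonds have to be made and none is broken outright. C1-C7 forms, and C8-C3 forms. C1 is the carbon of the charged partner that carries the cyano group; C8 is its methylene end, drawn with the negative charge. Both are attached to N6, which bears a methyl group and the positive charge. In the other partner, C7 carries the methoxy group and C3 carries a methyl group, and these two carbons are joined by a double bond. C7-C3 drops to a single bond in the product, and so does C1-N6. The two new bonds link the ends of the C1, N6, C8 unit to C7 and C3, so a ring closes. As drawn, the product ring has five members, four carbons and one nitrogen, and neither formal charge remains.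

Three things are open. How do the bonds change along the path, in one go or in separate phases? Where in that stretch does the transition state stand? And what does the climb cost?

A word on conventions is needed ahead of any number: by bond order is meant the Wiberg bond order in the IAO basis, and what follows is electronic energy at B3LYP-D3(BJ)/def2-SVP in the gas phase wherever nothing else is named, with each barrier counted from the complex of the two partners.

On the course of the bond changes, the calculation finds that along the path the bonds change in one stage.

The place to start looking is the reactant end of the stretch, at the two carbon-carbon gaps that must close. There, at 25% of the stretch of the path in which the bonds change the electronic energy at B3LYP-D3(BJ)/def2-SVP in the gas phase is 7.8 kcal/mol above the complex of the two partners, with C1-C7 at 2.66 Å (bond order 0.13), C8-C3 at 2.44 Å (0.17).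

Next comes the question of the saddle point. In the computed path the transition state comes at 38% of the stretch of the path in which the bonds change. Judged by how far the bond changes have come, the transition state is early.

How far along does each new bond reach the midpoint of its change? For the bond at the cyano-bearing carbon, C1-C7 is half changed at 57% of the stretch of the path in which the bonds change. For the bond at the methylene end, C8-C3 is half changed at 47% of that stretch.

Beyond the saddle point the same two distances are again the thing to watch, now beside the energy relative to the starting complex. On the product side, at 77% of the stretch of the path in which the bonds change the electronic energy at B3LYP-D3(BJ)/def2-SVP in the gas phase is 13.0 kcal/mol below the complex of the two partners, with C1-C7 at 2.11 Å (bond order 0.65), C8-C3 at 1.69 Å (0.89).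

There remains the height of the climb. The path itself has a 9.6 kcal/mol barrier in electronic energy above the complex of the two partners at B3LYP-D3(BJ)/def2-SVP in the gas phase. A single-point energy on the same geometries yields an 11.2 kcal/mol barrier in electronic energy above the complex of the two partners at ωB97M-V/def2-TZVP//B3LYP-D3(BJ)/def2-SVP in the gas phase.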